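`COC(=O)[C:4](S(C)(=O)=O)=[N+:9]=[N-:2].c1coc([C:6]#[CH:7])c1`

The ring of five reacting atoms at the saddle point of this step runs C4, N9, N2, C6, C7 and back to C4, and it belongs to the reaction `COC(=O)[C:4](S(C)(=O)=O)=[N+:9]=[N-:2].c1coc([C:6]#[CH:7])c1>>COC(=O)[C@:4]1(S(C)(=O)=O)[N:9]=[N:2][C:6](c2ccco2)=[CH:7]1`. Three of these atoms come from the diazo compound `COC(=O)[C:4](=[N+:9]=[N-:2])S(C)(=O)=O`. There C4 carries a methyl ester group and a methylsulfonyl group and is joined by a double bond to N9, which bears the formal positive charge. N9 is in turn joined by a double bond to the terminal N2, which bears the formal negative charge. The other two atoms come from the alkyne `[CH:7]#[C:6]c1ccco1`, in which C6 stands on the furan ring, at the ring carbon next to the oxygen, and C7 is the terminal carbon with its hydrogen. C6 and C7 are joined by a triple bond. The chain C4, N9, N2 has two ends and the alkyne has two carbons, and the product `COC(=O)[C@@:4]1(S(C)(=O)=O)[CH:7]=[C:6](c2ccco2)[N:2]=[N:9]1` tells which meets which: C4 is bonded to C7, and N2 is bonded to C6. Two bonds form in this cycloaddition, C4-C7 and N2-C6. C4-N9 drops to a single bond, and C4 then holds four single bonds: to the ester carbon, the sulfur, N9 and C7. C7-C6 drops to a double bond, with the hydrogen still on C7 and the furan ring still on C6. The product as drawn has a five-membered ring of three carbons and two nitrogens, and the formal charges on N9 and N2 are gone. The ester group, the methylsulfonyl group and the furan ring are carried through intact. How high is the barrier to this ring closure?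

No structure was relaxed in a solvent: each number there rests on single points at the gas-phase geometries and is set against the gas phase; energies are electronic, at B3LYP-D3(BJ)/def2-SVP, the barrier counted from the complex of the two partners; 0.5 kcal/mol or less counts as about the same. For this cycloaddition, the calculation gives a barrier of 19.6 kcal/mol in the gas phase. Acetonitrile raises the barrier by 0.5 kcal/mol in the conductor-like model and lowers it by 0.3 kcal/mol in SMD: both count as about the same as in the gas phase. Toluene raises the barrier by 0.3 kcal/mol in the conductor-like model and lowers it by 0.5 kcal/mol in SMD: both count as about the same as in the gas phase. In the conductor-like model the barrier comes out about the same in acetonitrile and in toluene: 0.2 kcal/mol apart. The sulfur of the methylsulfonyl group and the carbonyl carbon of the ester group are each bonded directly to C4. The charges are IAO charges. The labelled atoms are C4, N9 and N2 of the diazo unit and C6 and C7 of the alkyne: at them C4-C7 and N2-C6 form, C4-N9 drops to a single bond and C7-C6 drops to a double bond. At the transition state the labelled atoms bear 0.17 e less charge, signs aside, than at the reactant end of the path. Of every 100 steps computed alike whose labelled atoms bear over 0.10 e less charge, signs aside, at the transition state, acetonitrile in the conductor-like model lowers the barrier in 31, leaves it about the same in 35 and raises it in 34: this step is one of the 35 with about the same barrier; in SMD acetonitrile leaves this step's barrier about the same.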